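What happens, bond by bond, when this azide adds to this alkene?

Good question. Let us take it slowly and begin at the reactant end of the path, with the left-hand side of this scheme: `COC(=O)[N:6]=[N+:3]=[N-:2].COB(OC)[CH:8]=[CH2:4]>>COB(OC)[C@@H:8]1[N:2]=[N:3][N:6](C(=O)OC)[CH2:4]1`. The step drawn here, read from left to right, is a 1,3-dipolar cycloaddition of an azide to an alkene.

Take the azide. It is a chain of three nitrogens, N6, N3 and N2, in that sequence. N6 carries the ester group, a carbonyl carbon with a methoxy group on it. N3, in the middle, has a formal positive charge, and N2, at the free end of the chain, has a formal negative charge. Now the alkene. Its two carbons are C8 and C4. C8 carries one hydrogen and the boron atom, which has two methoxy groups on it, and C4 is a methylene end.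

Then the right-hand side. There the chain and the two carbons have become one ring of five atoms, running N2, N3, N6, C4, C8 and back to N2. The boron group stays on C8, and the ester group stays on N6. Two bonds form, N6-C4 and N2-C8, so each end of the azide takes one carbon of the alkene. N6-N3 drops to a single bond, and C4-C8 drops to a single bond as well.

To follow these atoms along the path we need two conventions. What follows is electronic energy at B3LYP-D3(BJ)/def2-SVP in the gas phase, with each barrier counted from the complex of the two partners, wherever nothing else is named. Likewise, by bond order is meant the Wiberg bond order in the IAO basis, by charge the IAO charge.

Where does the transition state lie? The transition state lies at 45% of the stretch of the path in which the bonds change. Look there at the two forming bonds, N6-C4 and N2-C8: at 45% of the stretch of the path in which the bonds change, the electronic energy at B3LYP-D3(BJ)/def2-SVP in the gas phase is 17.7 kcal/mol above the complex of the two partners, with N6-C4 at 2.11 Å (bond order 0.33), N2-C8 at 2.24 Å (0.31).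

How high is that climb? The calculation gives a 17.7 kcal/mol barrier above the complex of the two partners, in electronic energy at B3LYP-D3(BJ)/def2-SVP in the gas phase. Beside it stands a 22.0 kcal/mol barrier above the complex of the two partners, in electronic energy at ωB97M-V/def2-TZVP//B3LYP-D3(BJ)/def2-SVP in the gas phase.

How far have the two new bonds come at the transition state? The two forming bonds have made 33% of their change in bond order at the transition state, on average: by that measure (under 40% early, over 60% late) it is early; where it lies on the way, in per cent of the stretch, is another measure. The path runs in one stage.

Stay with N6 and C4, and with N2 and C8: at 96% of the stretch of the path in which the bonds change, the electronic energy at B3LYP-D3(BJ)/def2-SVP in the gas phase is 11.4 kcal/mol below the complex of the two partners, with N6-C4 at 1.57 Å (bond order 0.90), N2-C8 at 1.63 Å (0.88).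

From the point at 96% of that stretch the energy has 9.3 kcal/mol yet to fall to the minimum at the product end of the path. The step comes out with a reaction energy of -20.7 kcal/mol between the minima at the two ends of the path, in electronic energy at B3LYP-D3(BJ)/def2-SVP in the gas phase.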